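The forecaster pictured a group transfer through a ring on seeing `C=CC` next to `CNC(O)(O)O`. The two reactants carry their labels as `C[CH:9]=[CH2:6]` and `C[NH:8][C:7](O)(O)[OH:2]`, and the products are `O[C:7](O)=[O:2]` and `C[CH:9]([CH3:6])[NH:8]C`.

Which bonds change? Read off the drawn structures, H2-C6 forms and N8-C9 forms. O2-H2 breaks and C7-N8 breaks. C7-O2 rises to a double bond, and C9-C6 drops to a single bond. The hydroxyl hydrogen of one reactant is found on the terminal alkene carbon in the product, and the methylamino group is found on the inner alkene carbon. The reacting atoms O2, H2, C6, C9, N8 and C7 form a ring of six atoms at the transition state.

How high did the forecaster think the barrier would be? The forecaster mistakenly reasoned that the alkene carries nothing to help it accept a proton, when its methyl group does give some help. It thought the hydroxyl group only weakly acidic. The forecaster argued that N8 must give up one single bond for another. It reasoned that the lone pair on N8 could reach for C9 while C7-N8 loosens, which should make the exchange easier. The forecaster assumed that related additions through rings of this size set the range for the barrier, and it expected the release of energy to bring the value toward the low side of that range.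

What did the forecaster think of the geometry? The forecaster reasoned that the methyl group on C9 should stabilise positive charge growing there as H2 reaches C6. It therefore expected the hydrogen to stand roughly between O2 and C6, somewhat closer to C6. The nitrogen-carbon contact N8-C9 was expected to be long still. The forecaster judged that these two guesses would make the transition state central.

The RGD1 data set reports no path followed from this saddle point at a DFT level; it assigned the saddle point to this reaction with a trained classifier. The saddle point and the energies are the set's: electronic energies at B3LYP-D3/TZVP in the gas phase, each side as the set optimised it, each molecule on its own. Ours, at B3LYP-D3(BJ)/def2-SVP on the set's geometries, are the bond orders (Wiberg, IAO basis) and the IAO charges.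

Where does the hydrogen stand at the saddle point? The optimised structure has H2-C6 measuring 2.01 Å at the transition state, next to O2-H2 measuring 1.01 Å. On this distance to carbon, the forecast of 1.35 Å for H2-C6 was 0.66 Å too short.

How close is nitrogen to its new carbon? The same structure shows N8-C9 measuring 1.57 Å and C7-N8 measuring 1.55 Å. The forecast of 2.20 Å for N8-C9 was 0.63 Å too long.

What do the bond orders say about the two new bonds? In the calculation, the bond order of H2-C6 at the transition state, 0.12, is smaller than that of N8-C9, 0.84. For the two bonds that break, the bond order of C7-N8 at the transition state, 0.83, is larger than that of O2-H2, 0.71. The two bonds that only change their order come with a bond order of 1.06 for C7-O2 at the transition state and a bond order of 1.12 for C9-C6.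

How far has each bond come? As shares of the change, N8-C9 stands at 84% of its change in bond order, and H2-C6 stands at 12% of its change in bond order. For the breaking pair, O2-H2 stands at 16% of its change in bond order, and C7-N8 stands at 16% of its change in bond order. The spread among these shares is expressed by a synchronicity of 0.46 at the transition state.

Where does that place the transition state as a whole? Over the set of bonds, the four forming and breaking bonds have made 32% of their change in bond order on average at the transition state. As to its position, the blind forecast that the transition state would be central does not hold: this is an early transition state.

What are the energies of the two sides? The products come out with a reaction energy of -12.5 kcal/mol. For the way back, the computed energies give a reverse barrier of 71.0 kcal/mol above the separate products.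

How high is the saddle point in the forward direction? The calculation finds a 58.5 kcal/mol barrier above the separate reactants. For this height, the blind forecast of 38.0 kcal/mol for the barrier was 20.5 kcal/mol too low.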